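`COC[C@H:9](C)[OH:7].C[CH:6]=[O:8]>>COC[C:9](C)=[O:7].C[CH2:6][OH:8]`

`COC(OC)[C@@H:9](C)[OH:7].C[CH:6]=[O:8]>>COC(OC)[C:9](C)=[O:7].C[CH2:6][OH:8]`

Read from left to right, both reactions drawn here are of one class: each is an uncatalysed transfer of two hydrogens from an alcohol to a carbonyl group.

Common to the methoxymethyl member and the dimethoxymethyl member are the partner acetaldehyde, whose carbonyl group consists of C6 and O8, and the reacting centre of the secondary alcohol: C9 bears O7, H9 and a methyl group, and O7 carries H7. The bond changes are the same in both members. H9 leaves C9 and H7 leaves O7, so the H9-C9 and O7-H7 bonds break. H9 is received by C6 and H7 by O8, so the H9-C6 and H7-O8 bonds form. C9-O7 rises to a double bond, and C6-O8 drops to a single bond. The one group that is changed is the remaining substituent on C9. In the methoxymethyl member it is a methylene carbon bearing one methoxy group; in the dimethoxymethyl member it is a methine carbon bearing two methoxy groups. This group sits directly on C9, an atom whose bond to H9 breaks, and none of its own bonds changes as drawn. Each member gives ethanol, with the former H9 on C6 and the former H7 on O8, and a methyl ketone, with its carbonyl group made up of C9 and O7, that keeps the member's group on C9.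

The kind of energy and the medium stay the same throughout: electronic energy, in the gas phase; a gap is called only where it is larger than 1.0 kcal/mol; the zero of both barriers is the separated molecules; the geometries come from B3LYP-D3(BJ)/def2-SVP for both levels.

The methoxymethyl member comes to a barrier of 25.0 kcal/mol at B3LYP/def2-SVP, the dimethoxymethyl member to one of 23.9 kcal/mol; between the two lies a gap of 1.1 kcal/mol, the dimethoxymethyl member being the lower.

At B3LYP-D3(BJ)/def2-SVP, the methoxymethyl member has a barrier of 19.7 kcal/mol and the dimethoxymethyl member one of 18.7 kcal/mol: the two lie 1.0 kcal/mol apart, too close to call.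

With the change of level the methoxymethyl member's barrier moves by -5.3 kcal/mol and the dimethoxymethyl member's by -5.2 kcal/mol; the dimethoxymethyl member's barrier less the methoxymethyl member's makes a gap of -1.1 kcal/mol before the change and of -1.0 kcal/mol after, a move of 0.1 kcal/mol.

With 250 pairs of 226 reactions of this class counted, a barrier's move has a median size of 5.2 kcal/mol, a gap's move one of 0.6 kcal/mol, and eight of ten gaps move by no more than 1.2 kcal/mol; where the gap is called at B3LYP/def2-SVP, in 144 pairs, the order holds at B3LYP-D3(BJ)/def2-SVP in 111, turns in none and is too close to call in 33; this pair is among those counted.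

For a further pair of this class, take the gap at B3LYP/def2-SVP as the estimate of the gap at B3LYP-D3(BJ)/def2-SVP, usually to within 1.2 kcal/mol; against a gap's 0.6 kcal/mol, a barrier's own median move is 5.2 kcal/mol: twice as much or more; these numbers leave aside how near either level comes to the truth.

For this pair the gap's move is 0.1 kcal/mol: within the 1.2 kcal/mol of eight in ten; the dimethoxymethyl member has the lower barrier at B3LYP/def2-SVP; at B3LYP-D3(BJ)/def2-SVP the two are too close to call.

How often such an estimate holds was counted on some computed cases of the class; for further cases it may hold less often.

On the same geometries the more reliable ωB97M-V/def2-TZVP gives barriers of 28.6 kcal/mol for the methoxymethyl member and 28.1 kcal/mol for the dimethoxymethyl member.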